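In `C=C[C:3]#[N+:2][O-:4].O=C1C=CC(=O)N1C[CH:7]=[CH2:8]>>C=C[C:3]1=[N:2][O:4][C@@H:7](CN2C(=O)C=CC2=O)[CH2:8]1`, the bonds to be made are C3-C8 and O4-C7, and no bond is broken outright. As drawn, from left to right, this step is a 1,3-dipolar cycloaddition of a nitrile oxide to an alkene. The nitrile oxide `C=C[C:3]#[N+:2][O-:4]` is built on a chain of three heavy atoms: C3 is triply bonded to N2, and N2 is singly bonded to O4. N2 carries a formal positive charge and O4 a formal negative charge. The other substituent on C3 is a vinyl group, whose two carbons bear no label and keep their double bond as drawn. The alkene partner `[CH2:8]=[CH:7]CN1C(=O)C=CC1=O` is a maleimide whose ring nitrogen bears an allyl group. The reacting double bond is C8-C7 of that allyl group: C8 is a terminal methylene carbon, and C7 bears one hydrogen and the methylene link to the imide nitrogen. The five-membered imide ring has two carbonyl groups on its nitrogen and a carbon-carbon double bond of its own between them, and this ring is the same on both sides of the reaction as drawn. C3 pairs with the terminal carbon C8, and O4 pairs with the substituted carbon C7. C3-N2 drops from a triple to a double bond, and C8-C7 drops to a single bond. New in the product `C=C[C:3]1=[N:2][O:4][C@@H:7](CN2C(=O)C=CC2=O)[CH2:8]1` is a five-membered ring of C3, N2, O4, C7 and C8 with no formal charges; C3 keeps the vinyl group, C8 is a ring methylene, and C7 is a stereocentre bearing the methylene link to the imide. Geometries from B3LYP-D3(BJ)/def2-SVP; on them electronic energies in the gas phase, barriers from the separated molecules. This step's barrier is 13.3 kcal/mol at M06-2X/def2-TZVP and 10.5 kcal/mol at ωB97M-V/def2-TZVP: it moves by -2.8 kcal/mol. The 1,453 steps of its class computed alike show -3.1 kcal/mol in the median for that change, eight of ten between -3.7 kcal/mol and -2.2 kcal/mol: this step lies inside that span. What to allow for on a next step of this class computed alike: 0.9 kcal/mol around the barrier at M06-2X/def2-TZVP with the class's median added, as in eight of ten or more of these steps. Held against this step: the sum, 10.2 kcal/mol, lies 0.3 kcal/mol from the barrier at ωB97M-V/def2-TZVP, 10.5 kcal/mol: inside the allowance.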